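`Fc1ccccc1/[CH:6]=[CH:2]/[CH2:9][O:8][C:4](C(F)(F)F)=[NH:7]`

Start with what you can read off the drawing. C6 carries a benzene ring with a fluorine on the ring carbon next to the point of attachment. C6 is double-bonded to C2, and C2 carries the methylene carbon C9. C9 holds O8, and O8 sits on C4. C4 bears the trifluoromethyl group and a double bond to N7, which carries one hydrogen. Here is the step as drawn: `Fc1ccccc1/[CH:6]=[CH:2]/[CH2:9][O:8][C:4](C(F)(F)F)=[NH:7]>>Fc1ccccc1[C@H:6]([NH:7][C:4](C(F)(F)F)=[O:8])[CH:2]=[CH2:9]`.

What has to change? N7-C6 forms and O8-C9 breaks. C4-O8 rises to a double bond, and N7-C4 drops to a single bond. C9-C2 rises to a double bond, and C2-C6 drops to a single bond. The step drawn here, read from left to right, is a [3,3]-sigmatropic rearrangement of an allylic imidate to an amide (the Overman type).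

The saddle point and the minima on both sides were optimised at B3LYP-D3(BJ)/def2-SVP, and at that saddle point the reacting atoms form a ring of six atoms, in a chair. What do you want to know next? How high is the saddle point above the reactant, where does the product lie, and how far do those two numbers differ from one level to the next?

Here the level is B3LYP-D3(BJ)/def2-SVP in the gas phase, energies are told in electronic energy and a barrier is measured from the reactant at its lowest located minimum, save where something else is named. For the climb you get a barrier of 31.0 kcal/mol above the reactant at its lowest located minimum, in electronic energy at B3LYP-D3(BJ)/def2-SVP in the gas phase. And the product? The calculation arrives at a reaction energy of -14.7 kcal/mol between the reactant and the product, each at its lowest located minimum, in electronic energy at B3LYP-D3(BJ)/def2-SVP in the gas phase.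

Now keep those structures and the basis set, and swap the functional. What comes out for the saddle point? You now have a barrier of 38.3 kcal/mol above the reactant at its lowest located minimum, in electronic energy at ωB97X-D/def2-SVP//B3LYP-D3(BJ)/def2-SVP in the gas phase. Going from B3LYP-D3(BJ)/def2-SVP to ωB97X-D/def2-SVP//B3LYP-D3(BJ)/def2-SVP, in electronic energy in the gas phase, raises the barrier, counted from the reactant at its lowest located minimum, by 7.3 kcal/mol. And the other end of the path? On the same geometries you find a reaction energy of -16.5 kcal/mol between the reactant and the product, each at its lowest located minimum, in electronic energy at ωB97X-D/def2-SVP//B3LYP-D3(BJ)/def2-SVP in the gas phase.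

One more change: keep that functional and swap the basis set for another one, again on those structures. How high is the saddle point now? The climb comes out as a barrier of 36.6 kcal/mol above the reactant at its lowest located minimum, in electronic energy at ωB97X-D/def2-TZVP//B3LYP-D3(BJ)/def2-SVP in the gas phase. Going from B3LYP-D3(BJ)/def2-SVP to ωB97X-D/def2-TZVP//B3LYP-D3(BJ)/def2-SVP, in electronic energy in the gas phase, raises the barrier, counted from the reactant at its lowest located minimum, by 5.6 kcal/mol. For the product end, you finish with a reaction energy of -14.9 kcal/mol between the reactant and the product, each at its lowest located minimum, in electronic energy at ωB97X-D/def2-TZVP//B3LYP-D3(BJ)/def2-SVP in the gas phase.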